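The bonds to be made in `c1csc([C:3]#[N+:4][O-:5])c1.COC[CH:8]=[CH2:6]>>COC[C@H:8]1[C:3](c2cccs2)=[N:4][O:5][CH2:6]1` are C3-C8 and O5-C6, and no bond is drawn as broken. The carbon C3 carries the thiophene ring and is drawn with a triple bond to N4, which in turn bears O5. In the alkene, C8 carries the methoxymethyl group and C6 is the terminal methylene end. C3-N4 drops to a double bond, and C8-C6 drops to a single bond. The product holds a five-membered ring of C3, N4, O5, C6 and C8, with the thiophene ring on C3 and the methoxymethyl group on C8.

The step drawn here, read from left to right, is a 1,3-dipolar cycloaddition of a nitrile oxide to an alkene.

At the saddle point the reacting atoms form a ring of five atoms. The saddle point and the minima on both sides were optimised at B3LYP-D3(BJ)/def2-SVP, and every other level named below is a single point on those geometries. How high does the saddle point lie at the geometry's own level? What does each single point give for it, and how large is the difference from the geometry's own level?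

Unless something else is named, an energy here is an electronic energy at B3LYP-D3(BJ)/def2-SVP in the gas phase and a barrier is counted from the separated molecules. The geometry's own level provides the reference, with a barrier of 9.4 kcal/mol above the separated molecules, in electronic energy at B3LYP-D3(BJ)/def2-SVP in the gas phase. Exchanging only the basis set yields a barrier of 7.4 kcal/mol above the separated molecules, in electronic energy at B3LYP-D3(BJ)/6-31G(d)//B3LYP-D3(BJ)/def2-SVP in the gas phase. Three single points then share a second functional across three basis sets. The first of them carries a barrier of 13.0 kcal/mol above the separated molecules, in electronic energy at M06-2X/6-31G(d)//B3LYP-D3(BJ)/def2-SVP in the gas phase. The second brings a barrier of 14.8 kcal/mol above the separated molecules, in electronic energy at M06-2X/6-311+G(d,p)//B3LYP-D3(BJ)/def2-SVP in the gas phase. The third arrives at a barrier of 17.7 kcal/mol above the separated molecules, in electronic energy at M06-2X/def2-TZVP//B3LYP-D3(BJ)/def2-SVP in the gas phase. A third functional, on the basis set just used, closes the series with a barrier of 16.5 kcal/mol above the separated molecules, in electronic energy at ωB97X-D/def2-TZVP//B3LYP-D3(BJ)/def2-SVP in the gas phase.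

Now the reaction energies, in the same order of levels. The geometry's own level opens with a -44.1 kcal/mol reaction energy between the separate, relaxed molecules of the two sides, in electronic energy at B3LYP-D3(BJ)/def2-SVP in the gas phase. Exchanging only the basis set yields a -48.2 kcal/mol reaction energy between the separate, relaxed molecules of the two sides, in electronic energy at B3LYP-D3(BJ)/6-31G(d)//B3LYP-D3(BJ)/def2-SVP in the gas phase. The three single points on the second functional give, in turn, a -54.3 kcal/mol reaction energy between the separate, relaxed molecules of the two sides, in electronic energy at M06-2X/6-31G(d)//B3LYP-D3(BJ)/def2-SVP in the gas phase, then a -49.7 kcal/mol reaction energy between the separate, relaxed molecules of the two sides, in electronic energy at M06-2X/6-311+G(d,p)//B3LYP-D3(BJ)/def2-SVP in the gas phase. The third of them brings a -46.9 kcal/mol reaction energy between the separate, relaxed molecules of the two sides, in electronic energy at M06-2X/def2-TZVP//B3LYP-D3(BJ)/def2-SVP in the gas phase. The third functional closes the series with a -46.3 kcal/mol reaction energy between the separate, relaxed molecules of the two sides, in electronic energy at ωB97X-D/def2-TZVP//B3LYP-D3(BJ)/def2-SVP in the gas phase.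

How large is the step from the geometry's own level to each single point at the saddle point? For the exchange of basis set alone, in electronic energy in the gas phase, the change from B3LYP-D3(BJ)/def2-SVP to B3LYP-D3(BJ)/6-31G(d)//B3LYP-D3(BJ)/def2-SVP lowers the barrier, counted from the separated molecules, by 2.0 kcal/mol. On the first basis set of the second functional, in electronic energy in the gas phase, the change from B3LYP-D3(BJ)/def2-SVP to M06-2X/6-31G(d)//B3LYP-D3(BJ)/def2-SVP raises the barrier, counted from the separated molecules, by 3.6 kcal/mol. On its second basis set, in electronic energy in the gas phase, the change from B3LYP-D3(BJ)/def2-SVP to M06-2X/6-311+G(d,p)//B3LYP-D3(BJ)/def2-SVP raises the barrier, counted from the separated molecules, by 5.4 kcal/mol. On its third, in electronic energy in the gas phase, the change from B3LYP-D3(BJ)/def2-SVP to M06-2X/def2-TZVP//B3LYP-D3(BJ)/def2-SVP raises the barrier, counted from the separated molecules, by 8.3 kcal/mol. For the third functional, in electronic energy in the gas phase, the change from B3LYP-D3(BJ)/def2-SVP to ωB97X-D/def2-TZVP//B3LYP-D3(BJ)/def2-SVP raises the barrier, counted from the separated molecules, by 7.1 kcal/mol.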